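A: The bonds that change are all labelled in `CN(C)C(=O)[C@:5]1(C)[CH2:3][O:1][C:7]1=O>>CN(C)C(=O)[C:5](C)=[CH2:3].O=[C:7]=[O:1]`. C5-C7 breaks and C3-O1 breaks; C5-C3 rises to a double bond, and O1-C7 rises to a double bond.

B: What is in the ring to begin with?

A: The reactant `CN(C)C(=O)[C@:5]1(C)[CH2:3][O:1][C:7]1=O` has a ring of four atoms: C5, C3, O1 and C7. C5 carries a methyl group and the dimethylamide group, C3 is a methylene, and C7 carries the carbonyl oxygen.

B: And which atoms end up where?

A: C7 and O1 leave with that carbonyl oxygen as `O=C=O`. C5 and C3 stay with the methyl group and the dimethylamide group in `C=C(C)C(=O)N(C)C`. The step drawn here, read from left to right, is a loss of carbon dioxide from a beta-lactone ([2+2] cycloreversion to an alkene).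

B: On which geometries do we stand?

A: The saddle point and the minima on both sides were optimised at B3LYP-D3(BJ)/def2-SVP. Every other level here is a single point on those geometries.

B: How high is the barrier, then, and how far does its number differ from level to level?

A: One convention for all of it: barriers are counted from the reactant at its lowest located minimum; unless something else is named they are given in electronic energy, in the gas phase, at B3LYP-D3(BJ)/def2-SVP. Take the differences one level at a time, and the barriers after them.

B: What does going to M06-2X/def2-TZVP do?

A: Set against B3LYP-D3(BJ)/def2-SVP, M06-2X/def2-TZVP//B3LYP-D3(BJ)/def2-SVP raises the barrier, counted from the reactant at its lowest located minimum, by 4.8 kcal/mol, both in electronic energy in the gas phase.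

B: And going to ωB97X-D/def2-TZVP?

A: Set against B3LYP-D3(BJ)/def2-SVP, ωB97X-D/def2-TZVP//B3LYP-D3(BJ)/def2-SVP raises the barrier, counted from the reactant at its lowest located minimum, by 4.2 kcal/mol, both in electronic energy in the gas phase.

B: Now the basis set changes, to ωB97X-D/6-311+G(d,p): what then?

A: Set against B3LYP-D3(BJ)/def2-SVP, ωB97X-D/6-311+G(d,p)//B3LYP-D3(BJ)/def2-SVP raises the barrier, counted from the reactant at its lowest located minimum, by 3.6 kcal/mol, both in electronic energy in the gas phase.

B: Then the barriers, in the same order, beginning with the level of the geometry.

A: The starting figure is a barrier in electronic energy above the reactant at its lowest located minimum at B3LYP-D3(BJ)/def2-SVP in the gas phase that comes to 40.6 kcal/mol.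

B: And the single points?

A: The step on the first of them faces a barrier in electronic energy above the reactant at its lowest located minimum at M06-2X/def2-TZVP//B3LYP-D3(BJ)/def2-SVP in the gas phase that comes to 45.5 kcal/mol. For the next, the calculation gives a barrier in electronic energy above the reactant at its lowest located minimum at ωB97X-D/def2-TZVP//B3LYP-D3(BJ)/def2-SVP in the gas phase that comes to 44.8 kcal/mol. The last one carries a barrier in electronic energy above the reactant at its lowest located minimum at ωB97X-D/6-311+G(d,p)//B3LYP-D3(BJ)/def2-SVP in the gas phase that comes to 44.2 kcal/mol.

B: What lies between the two sides of the step, `CN(C)C(=O)[C@]1(C)COC1=O` against `C=C(C)C(=O)N(C)C` with `O=C=O`, taken in the same order of levels?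

A: The step shows a -9.7 kcal/mol reaction energy in electronic energy between the separate, relaxed molecules of the two sides at B3LYP-D3(BJ)/def2-SVP in the gas phase. Next comes a -10.9 kcal/mol reaction energy in electronic energy between the separate, relaxed molecules of the two sides at M06-2X/def2-TZVP//B3LYP-D3(BJ)/def2-SVP in the gas phase. Then stands a -11.6 kcal/mol reaction energy in electronic energy between the separate, relaxed molecules of the two sides at ωB97X-D/def2-TZVP//B3LYP-D3(BJ)/def2-SVP in the gas phase. The list closes with a -10.7 kcal/mol reaction energy in electronic energy between the separate, relaxed molecules of the two sides at ωB97X-D/6-311+G(d,p)//B3LYP-D3(BJ)/def2-SVP in the gas phase.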